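`[H]/N=C\C(=C)/[C:5](N[NH2:3])=[N:6]\[H]`

Question: how does the hydrogen H3 travel from N3 to N6 in `[H]/N=C\C(=C)/[C:5](N[NH2:3])=[N:6]\[H]`, where does the transition state lie, and how high is the barrier?

Start with what the drawn structures show. C5 carries three groups. One is the imine nitrogen N6, drawn with a double bond to C5 and bearing a hydrogen of its own. The second is a hydrazino group, whose inner nitrogen is bonded to C5 and whose terminal nitrogen is N3, the atom that bears H3. The third is a carbon with a terminal methylene group, and that carbon is joined in turn to a second imine unit. In the product `[H]/N=C\C(=C)[C-:5](/[NH+]=[N:3]/[H])[NH2:6]` N6 has become an amino nitrogen, C5 is drawn with a negative formal charge, and the inner nitrogen is drawn with a positive formal charge and a double bond to N3. Two bonds to hydrogen change: N3-H3 breaks and N6-H3 forms. The bond C5-N6 drops to a single bond. Counting H3, N3, the inner nitrogen, C5 and N6, the reacting atoms make a ring of five atoms at the transition state.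

What would one expect from these structures alone? The forecaster reasoned that a ring of this size should force the angle at the moving hydrogen away from a straight line, and that this should make the transfer costly. It reasoned that the separated charges of the product should place the product above the reactant, so that the transition state should come late. The forecaster thought that the old bond to hydrogen would stretch before the new one tightens. It expected no intermediate on the way, so the path should run in one stage through one transition state.

Now follow the path. Two conventions are needed: unless something else is named, an energy here is an electronic energy at B3LYP-D3(BJ)/def2-SVP in the gas phase, and a barrier is counted from the minimum at the reactant end of the path, and by bond order is meant the Wiberg bond order in the IAO basis. Look at where H3 stands between its two nitrogen atoms near the reactant end: at 2% of the stretch of the path in which the bonds change the electronic energy at B3LYP-D3(BJ)/def2-SVP in the gas phase is 2.2 kcal/mol above the minimum at the reactant end of the path, with N6-H3 at 2.08 Å (bond order 0.05), N3-H3 at 1.03 Å (0.87). The next thing to find is the top of the profile, and the calculation gives that the transition state comes at 68% of the stretch of the path in which the bonds change. On the position: the blind forecast that the transition state would be late holds: judged by how far the bond changes have come, the transition state is late. Then look at the same two distances just beyond the top: at 75% of the stretch of the path in which the bonds change the electronic energy at B3LYP-D3(BJ)/def2-SVP in the gas phase is 26.8 kcal/mol above the minimum at the reactant end of the path, with N6-H3 at 1.11 Å (bond order 0.66), N3-H3 at 1.58 Å (0.24).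

How do the two bonds to H3 stand relative to each other? The calculation gives that N3-H3 is half changed at 63% of the stretch of the path in which the bonds change, and that N6-H3 is half changed at 63% of that stretch. On the sequence: the blind forecast that N3-H3 would change before N6-H3 along the path stays open: the calculation does not settle it. On the shape of the path: the forecast that the path would run in one stage holds: the path has a single stage.

Finally the height. The calculation gives a 27.7 kcal/mol barrier in electronic energy above the minimum at the reactant end of the path at B3LYP-D3(BJ)/def2-SVP in the gas phase. On the same geometries it gives a 31.8 kcal/mol barrier in electronic energy above the minimum at the reactant end of the path at ωB97M-V/def2-TZVP//B3LYP-D3(BJ)/def2-SVP in the gas phase. On the height: the blind forecast of 35.0 kcal/mol for the barrier in electronic energy above the minimum at the reactant end of the path at B3LYP-D3(BJ)/def2-SVP in the gas phase lies 7.3 kcal/mol over the calculated value.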